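`CCC[CH2:8][OH:5].C[C@H](F)[CH:7]=[O:6]`

C8 carries the hydroxyl oxygen O5 with its hydrogen H5, a propyl chain and, among its hydrogens, H8. C7 carries the carbonyl oxygen O6 and stands next to a carbon bearing fluorine and a methyl group. The step as drawn is `CCC[CH2:8][OH:5].C[C@H](F)[CH:7]=[O:6]>>CCC[CH:8]=[O:5].C[C@H](F)[CH2:7][OH:6]`.

The step drawn here, read from left to right, is an uncatalysed transfer of two hydrogens from an alcohol to a carbonyl group.

H8-C8 and O5-H5 break, H8-C7 and H5-O6 form, C8-O5 rises to a double bond and C7-O6 drops to a single bond.

What should such a step cost? The forecaster reasoned that both hydrogens should move in one event. It thought that H8 should travel as a hydride and H5 as a proton. The forecaster argued that this hydride shift should carry an intrinsic cost since carbon-hydrogen bonds are strong. It reasoned that the fluorine should make C7 more electrophilic and should lower that cost somewhat. The forecaster judged that the lack of any catalyst should outweigh this help.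

Which way should the energy of the reaction go? The forecaster reasoned that the bond count should stay the same. It expected the imbalance to come from the fluorine. A fluorine beside a carbonyl group should destabilize the aldehyde more than the alcohol. The forecaster concluded that the fluorinated aldehyde should take up the hydrogens in a downhill step.

How high is the saddle point? Here the level is ωB97M-V/def2-TZVP//B3LYP-D3(BJ)/def2-SVP in the gas phase, energies are told in electronic energy and a barrier is measured from the separated molecules, save where something else is named. The calculation gives a barrier of 24.9 kcal/mol in electronic energy above the separated molecules at ωB97M-V/def2-TZVP//B3LYP-D3(BJ)/def2-SVP in the gas phase. The blind forecast of 33.0 kcal/mol for the barrier in electronic energy above the separated molecules at ωB97M-V/def2-TZVP//B3LYP-D3(BJ)/def2-SVP in the gas phase was 8.1 kcal/mol too high.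

What happens to that figure with the kind of energy? With zero-point energy comes a barrier of 22.3 kcal/mol in electronic energy with zero-point energy above the separated molecules at ωB97M-V/def2-TZVP//B3LYP-D3(BJ)/def2-SVP in the gas phase. Enthalpy brings a barrier of 21.6 kcal/mol in enthalpy above the separated molecules at ωB97M-V/def2-TZVP//B3LYP-D3(BJ)/def2-SVP in the gas phase. The harmonic free energy yields a barrier of 34.3 kcal/mol in free energy (harmonic, 1 atm) above the separated molecules at ωB97M-V/def2-TZVP//B3LYP-D3(BJ)/def2-SVP in the gas phase.

The treatment of low modes after Grimme places each vibration's entropy between that of a harmonic oscillator and that of a free rotor, closer to the rotor the softer the vibration, while zero-point energy and enthalpy stay harmonic. That treatment yields a barrier of 35.5 kcal/mol in free energy (low modes after Grimme, 1 atm) above the separated molecules at ωB97M-V/def2-TZVP//B3LYP-D3(BJ)/def2-SVP in the gas phase. The change of standard state comes next, and it leads to a barrier of 32.4 kcal/mol in free energy (harmonic, 1 M) above the separated molecules at ωB97M-V/def2-TZVP//B3LYP-D3(BJ)/def2-SVP in the gas phase. Its counterpart with the low modes so treated is a barrier of 33.6 kcal/mol in free energy (low modes after Grimme, 1 M) above the separated molecules at ωB97M-V/def2-TZVP//B3LYP-D3(BJ)/def2-SVP in the gas phase.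

What does the method do on unchanged geometries? With the saddle point and the minima on both sides kept as optimised at B3LYP-D3(BJ)/def2-SVP, the barrier in electronic energy above the separated molecules in the gas phase comes to 16.4 kcal/mol at B3LYP-D3(BJ)/def2-SVP, 22.8 kcal/mol at M06-2X/6-31G(d), 14.0 kcal/mol at PBE0-D3(BJ)/def2-SVP, 23.9 kcal/mol at ωB97X-D/6-311+G(d,p) and 24.9 kcal/mol at ωB97M-V/def2-TZVP. Set against the geometry's own level, in electronic energy in the gas phase, the change from B3LYP-D3(BJ)/def2-SVP to M06-2X/6-31G(d)//B3LYP-D3(BJ)/def2-SVP raises the barrier, counted from the separated molecules, by 6.4 kcal/mol, and in electronic energy in the gas phase, the change from B3LYP-D3(BJ)/def2-SVP to ωB97X-D/6-311+G(d,p)//B3LYP-D3(BJ)/def2-SVP raises the barrier, counted from the separated molecules, by 7.5 kcal/mol. In electronic energy in the gas phase, the change from B3LYP-D3(BJ)/def2-SVP to PBE0-D3(BJ)/def2-SVP//B3LYP-D3(BJ)/def2-SVP lowers the barrier, counted from the separated molecules, by 2.4 kcal/mol.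

Continuum media come last. Going from the gas phase to a conductor-like polarizable continuum model of acetonitrile at B3LYP-D3(BJ)/def2-SVP, in electronic energy, raises the barrier, counted from the separated molecules, by 2.0 kcal/mol; going from the gas phase to the SMD (solvation model based on density) continuum model of acetonitrile at B3LYP-D3(BJ)/def2-SVP, in electronic energy, moves the barrier, counted from the separated molecules, by 1.0 kcal/mol: the two values count as about the same. Going from the gas phase to a conductor-like polarizable continuum model of toluene at B3LYP-D3(BJ)/def2-SVP, in electronic energy, raises the barrier, counted from the separated molecules, by 1.1 kcal/mol; going from the gas phase to the SMD (solvation model based on density) continuum model of toluene at B3LYP-D3(BJ)/def2-SVP, in electronic energy, moves the barrier, counted from the separated molecules, by 0.5 kcal/mol: the two values count as about the same.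

Where does the step lead? The path shows a reaction energy that comes to -3.6 kcal/mol in electronic energy between the minima at the two ends of the path at ωB97M-V/def2-TZVP//B3LYP-D3(BJ)/def2-SVP in the gas phase. Its ends also show a reaction energy that comes to -3.6 kcal/mol in electronic energy between the minima at the two ends of the path at B3LYP-D3(BJ)/def2-SVP in the gas phase. The two sides show a reaction energy that comes to -5.2 kcal/mol in electronic energy between the separate, relaxed molecules of the two sides at ωB97M-V/def2-TZVP//B3LYP-D3(BJ)/def2-SVP in the gas phase. The blind forecast of -3.0 kcal/mol for the reaction energy in electronic energy between the separate, relaxed molecules of the two sides at ωB97M-V/def2-TZVP//B3LYP-D3(BJ)/def2-SVP in the gas phase was 2.2 kcal/mol too high.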